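A furan ring on one alkyne carbon, a lone hydrogen on the other, and two methyl groups and a hydrogen on boron: those are the groups at the reacting atoms in `c1coc([C:1]#[CH:4])c1.C[BH:2]C>>C[B:2](C)/[CH:4]=[CH:1]/c1ccco1`. The step drawn here, read from left to right, is a hydroboration of an alkyne by a free monomeric borane, boron and hydrogen adding to one side over four centres. The alkyne is `[CH:4]#[C:1]c1ccco1`: a five-membered furan ring with one oxygen, and the triple bond attached at the ring carbon next to that oxygen. C1 is the alkyne carbon that carries the ring, and C4 is the terminal alkyne carbon. The borane is `C[BH:2]C`, dimethylborane, in which B2 has three bonds, to two methyl carbons and to H2. The one product is `C[B:2](C)/[CH:4]=[CH:1]/c1ccco1`, an alkenyl borane. Two bonds are new on the product side, C4-B2 and C1-H2, and one is gone, B2-H2. C4-C1 is a triple bond on the left of the arrow and a double bond on the right. Each of C1 and C4 carries one hydrogen in the product, and the three partners of B2 are C4 and the two methyl carbons. The drawing places boron and the furan ring on opposite sides of the double bond, with H2 on the same side as boron. A reaction energy is the difference between the separate, relaxed molecules of the two sides; the energies are electronic, in the gas phase; both levels are run on one set of geometries, from B3LYP-D3(BJ)/def2-SVP. For this step the calculation gives a reaction energy of -53.9 kcal/mol at B3LYP/def2-SVP and of -58.6 kcal/mol at B3LYP-D3(BJ)/def2-SVP: the reaction energy shifts by -4.7 kcal/mol. In this class, with 104 steps counted, the same change of level shifts the reaction energy by -5.3 kcal/mol in the median, by -8.0 kcal/mol to -4.2 kcal/mol in eight of ten; this step is among those counted and lies inside that span. Given a further step of the class, the estimate of the reaction energy at B3LYP-D3(BJ)/def2-SVP is the value at B3LYP/def2-SVP less 5.3 kcal/mol, with a margin of 2.7 kcal/mol, that span's farthest reach from its median; such a margin covers the move from one level to the other and says nothing of the error left at the second. This step by the rule: -53.9 kcal/mol less 5.3 kcal/mol comes to -59.2 kcal/mol, where B3LYP-D3(BJ)/def2-SVP gives -58.6 kcal/mol; the difference, 0.6 kcal/mol, is inside the margin.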